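`C[SiH:4](C)[O:5]/[CH:9]=[CH:8]\[CH:3]=[N:6]\c1ccccc1F`

N6-Si4 has to form and O5-Si4 has to break in the reaction `C[SiH:4](C)[O:5]/[CH:9]=[CH:8]\[CH:3]=[N:6]\c1ccccc1F>>C[SiH:4](C)[N:6](c1ccccc1F)/[CH:3]=[CH:8]\[CH:9]=[O:5]`. The step drawn here, read from left to right, is a 1,5-shift of a silyl group from oxygen to nitrogen.

The reactant is an open chain with silicon at one end and an aryl group at the other. Si4 carries two methyl groups and one hydrogen, and its fourth bond goes to O5. O5 is bonded to C9, C9 is joined by a double bond to C8, C8 by a single bond to C3, and C3 by a double bond to N6. C9, C8 and C3 each bear one hydrogen. As drawn, O5 and C3 stand cis across the C8-C9 double bond, and C8 and the aryl group stand trans across the N6-C3 double bond. The aryl group on N6 is a benzene ring with a fluorine on the carbon next to the one bonded to N6, and none of its bonds changes. Neither side of the reaction carries a formal charge.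

Si4 leaves O5 at one end of the five-atom chain O5, C9, C8, C3, N6 and takes up N6 at the other end, with its two methyl groups and its hydrogen still in place. C3-C8 rises to a double bond and C9-O5 rises to a double bond. N6-C3 drops to a single bond and C8-C9 drops to a single bond in the same step. C9, C8 and C3 keep their hydrogens.

New in the product are the silicon-nitrogen bond and an aldehyde group: N6 now bears Si4, the aryl group and C3, O5 is bonded to C9 alone, and N6 and C9 stand cis across the new C3-C8 double bond.

Both barriers count from the reactant at its lowest located minimum, at B3LYP-D3(BJ)/def2-SVP, with geometries and harmonic frequencies of that level, as an ideal gas at 298.15 K and 1 atm; in this class one molecule passes through the saddle point. Added here are the changes in zero-point energy and thermal enthalpy and the entropy term, which is minus the temperature times the change in entropy. The barrier goes from 6.9 kcal/mol in electronic energy to 8.6 kcal/mol in free energy: by +1.7 kcal/mol. One molecule keeps its translation and nearly all its rotation: the entropy term alone comes to +2.0 kcal/mol. 46 reactions counted for the class: a median correction of +2.3 kcal/mol, four in five between +1.7 kcal/mol and +3.6 kcal/mol; here it lies at the lower end of that range. A margin of 1.3 kcal/mol around the electronic barrier plus 2.3 kcal/mol took in at least four in five of these reactions: keep it for a further reaction. This reaction's own sum, 9.2 kcal/mol, misses the computed 8.6 kcal/mol by 0.6 kcal/mol: inside the margin.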